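The question is how high the barrier of the step `COC(=O)[C@:6]12C(C)(C)C[C@H:9]([CH:3]=[CH:2]1)[O:8][C:5]2=O>>COC(=O)[C:6]1=[CH:2][CH:3]=[CH:9]CC1(C)C.O=[C:5]=[O:8]` stands, how long C6-C5 and C9-O8 are at the transition state, and where on the path that transition state lies.

The forecaster pictured a bridged bicyclic lactone whose two-atom bridge of C5 and O8 would depart as carbon dioxide. The step drawn here, read from left to right, is a retro-Diels-Alder loss of carbon dioxide from the bicyclic adduct of a 2-pyrone and an alkene.

The structures come next. In the reactant, C6 is a quaternary bridgehead. It carries the ester group and is bonded to C5, to C2 and to the ring carbon with the two methyl groups. The other bridgehead, C9, carries O8 and is bonded to C3 and to a methylene carbon. One bridge from C6 to C9 runs through C5 and O8, a second runs through C2 and C3, and a third runs through the dimethyl carbon and the methylene carbon. C5 is the carbonyl carbon of the lactone. Two bonds break, C6-C5 and C9-O8. C6-C2 rises to a double bond, C3-C9 rises to a double bond and C2-C3 drops to a single bond. O8-C5 rises to a double bond in carbon dioxide. The atoms C6, C2, C3 and C9 stay in a six-membered ring with the dimethyl carbon and the methylene carbon, and that ring keeps the ester group.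

The forecaster expected C6-C5 to loosen more readily than C9-O8. It reasoned that the ester group on C6 could delocalize the character developing there as that bond stretched. It also judged the carbon-carbon bond to be intrinsically weaker than the carbon-oxygen bond of the lactone. C9-O8 should get some help from the developing conjugation with the C2-C3 alkene, but it should still stretch less at the saddle point. The forecaster reasoned that the forming diene and the strong carbonyl bonds of carbon dioxide would only partly compensate for the two breaking sigma bonds. It concluded that this incomplete compensation would set the height of the barrier. The forecaster reasoned that a reaction releasing energy and freeing a small molecule would put the transition state near the middle of the path.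

Begin with the carbon-carbon bond. The calculation starts from C6-C5 measuring 1.54 Å at the reactant end of the path. Along the path this bond reaches C6-C5 measuring 1.83 Å at the transition state, and the forecast of 2.35 Å for C6-C5 came out 0.52 Å too long.

The carbon-oxygen bond is next. In the optimised structures it begins as C9-O8 measuring 1.45 Å at the reactant end of the path. It arrives at C9-O8 measuring 2.13 Å at the transition state. The forecast of 2.05 Å for C9-O8 came out 0.08 Å too short, which counts as a hit.

How far have the bonds come? Bond orders are Wiberg bond orders in the IAO basis and charges are IAO charges, at B3LYP-D3(BJ)/def2-SVP. The path runs in one stage. The saddle point has a C6-C5 bond order of 0.55 at the transition state and a C9-O8 bond order of 0.28. C6-C5 stands at 39% of its change in bond order, and C9-O8 stands at 68% of its change in bond order. At the transition state, C6-C5 is less advanced than C9-O8. The forecast that C6-C5 would loosen more readily than C9-O8 does not hold. Around the ring the computed structure shows a C6-C2 bond order of 1.23 at the transition state, a C3-C9 bond order of 1.39 and a C2-C3 bond order of 1.48. The bridge holds an O8-C5 bond order of 1.52. On its oxygen the calculation has -0.33 e on O8 at the reactant end of the path and then -0.43 e on O8 at the transition state. On average the two breaking bonds stand at 54% of their change in bond order. The blind forecast that the transition state would be central holds: the saddle point is central.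

The energy of the step remains. On energies, barriers are counted from the reactant at its lowest located minimum; unless something else is named they are given in electronic energy, in the gas phase, at PBE0-D3(BJ)/def2-TZVP//B3LYP-D3(BJ)/def2-SVP. The step as a whole comes to a -6.7 kcal/mol reaction energy in electronic energy between the separate, relaxed molecules of the two sides at PBE0-D3(BJ)/def2-TZVP//B3LYP-D3(BJ)/def2-SVP in the gas phase. The climb to the saddle point comes out as a barrier in electronic energy above the reactant at its lowest located minimum at PBE0-D3(BJ)/def2-TZVP//B3LYP-D3(BJ)/def2-SVP in the gas phase that comes to 32.6 kcal/mol. The blind forecast of 35.0 kcal/mol for the barrier in electronic energy above the reactant at its lowest located minimum at PBE0-D3(BJ)/def2-TZVP//B3LYP-D3(BJ)/def2-SVP in the gas phase came out 2.4 kcal/mol too high.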